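At the reactant end of the path stand two molecules. One is `C=[N+](C)[N-]C(C)=O`, labelled `CC(=O)[N-:4][N+:7](C)=[CH2:9]`: a chain in which the methylene carbon C9 is doubly bonded to N7, N7 bears a methyl group and a formal positive charge, and N4 bears an acetyl group and a formal negative charge. The other is `C=CC(=O)NC`, labelled `CNC(=O)[CH:6]=[CH2:3]`: a carbon-carbon double bond between the methylene end C3 and C6, with the methylamide group on C6.

What has to change on the way to the product? The product is `CNC(=O)[C@H:6]1[CH2:3][CH2:9][N:7](C)[N:4]1C(C)=O`, and it holds a five-membered ring with two neighbouring nitrogens. Going round that ring one meets C6, N4, N7, C9 and C3, and the formal charges on N4 and N7 are gone. Two bonds form: C9-C3 and N4-C6. C9-N7 drops to a single bond. C3-C6 drops to a single bond. The acetyl group stays on N4, the methyl group on N7 and the methylamide group on C6. The transition state of this step has the shape exo, with the carbonyl of the methylamide group s-trans to the C3-C6 double bond.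

Several questions stay open: where the transition state lies on the path, how high the climb to it is, how the two new bonds are timed, and whether anything sits between the two ends. Answering them takes a common scale. Unless something else is named, an energy here is an electronic energy at B3LYP-D3(BJ)/def2-SVP in the gas phase, and a barrier is counted from the complex of the two partners. The charges are IAO charges and the bond orders are of Wiberg's kind, in the IAO basis.

What do the two pairs of atoms that must bond look like near the reactant end of the path? In the calculation, at 2% of the stretch of the path in which the bonds change the electronic energy at B3LYP-D3(BJ)/def2-SVP in the gas phase is 5.7 kcal/mol above the complex of the two partners, with C9-C3 at 2.82 Å (bond order 0.06), N4-C6 at 2.73 Å (0.05).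

Where, then, is the highest point of the path? The transition state lies at 41% of the stretch of the path in which the bonds change, and judged by how far the bond changes have come, the transition state is early.

How high is that point? The climb to the transition state comes out as a barrier in electronic energy above the complex of the two partners at B3LYP-D3(BJ)/def2-SVP in the gas phase that comes to 10.4 kcal/mol. Beside it comes a barrier in electronic energy above the complex of the two partners at ωB97M-V/def2-TZVP//B3LYP-D3(BJ)/def2-SVP in the gas phase that comes to 13.2 kcal/mol.

Do the two new bonds change together or one after the other? C9-C3 reaches half of its change at 49% of the stretch of the path in which the bonds change, and N4-C6 reaches half of its change at 63% of that stretch.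

Is there an intermediate on the way to the ring? The path runs in one stage.

What remains to look at is the product end, with the ring closed and the new bonds in place between their atoms. In the computed structure, at 100% of the stretch of the path in which the bonds change the electronic energy at B3LYP-D3(BJ)/def2-SVP in the gas phase is 27.5 kcal/mol below the complex of the two partners, with C9-C3 at 1.56 Å (bond order 0.98), N4-C6 at 1.59 Å (0.90).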